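Take the reaction as drawn, `C/[CH:4]=[CH:9]/[CH:5]=[CH2:3].CO/[CH:2]=[CH:6]/C=O>>CO[C@@H:2]1[CH2:3][CH:5]=[CH:9][C@@H:4](C)[C@H:6]1C=O`, and look at what sits on the reacting atoms. What does C4 carry? A methyl group, while C3, at the other end of the diene, is a methylene end. In the second molecule, C2 carries a methoxy group and C6 a formyl group. Which bonds must form? C3-C2 and C4-C6, and they close a six-membered carbon ring in the product. In the drawing, C5-C9 rises to a double bond, while C3-C5, C9-C4 and C2-C6 each drop to a single bond.

The step drawn here, read from left to right, is a Diels-Alder reaction.

At the saddle point the reacting atoms form a ring of six atoms, and the transition state is endo, with the formyl group s-cis to the C2-C6 double bond. That saddle point and the minima on both sides were optimised at B3LYP-D3(BJ)/def2-SVP, and every other level you meet here is a single point on those geometries. What does each other level do to the barrier, and by how much? And how high is the barrier at each level?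

What follows is electronic energy at B3LYP-D3(BJ)/def2-SVP in the gas phase, with each barrier counted from the separated molecules, wherever nothing else is named.

Change the basis set alone and, in the calculation, set against B3LYP-D3(BJ)/def2-SVP, B3LYP-D3(BJ)/def2-TZVP//B3LYP-D3(BJ)/def2-SVP raises the barrier, counted from the separated molecules, by 4.6 kcal/mol; both barriers are in electronic energy in the gas phase. Change both functional and basis set and the computed result is that set against B3LYP-D3(BJ)/def2-SVP, M06-2X/6-311+G(d,p)//B3LYP-D3(BJ)/def2-SVP raises the barrier, counted from the separated molecules, by 3.5 kcal/mol; both barriers are in electronic energy in the gas phase.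

Now for the barriers themselves, level by level. As computed, on the geometries optimised at B3LYP-D3(BJ)/def2-SVP, the saddle point's and those of the minima on both sides, the barrier in electronic energy above the separated molecules in the gas phase comes to 16.3 kcal/mol at B3LYP-D3(BJ)/def2-SVP, 20.9 kcal/mol at B3LYP-D3(BJ)/def2-TZVP and 19.8 kcal/mol at M06-2X/6-311+G(d,p).

And the reaction energy of the step? The calculation gives a -31.7 kcal/mol reaction energy in electronic energy between the separate, relaxed molecules of the two sides at B3LYP-D3(BJ)/def2-SVP in the gas phase. Beside that stands a -23.3 kcal/mol reaction energy in electronic energy between the separate, relaxed molecules of the two sides at B3LYP-D3(BJ)/def2-TZVP//B3LYP-D3(BJ)/def2-SVP in the gas phase. The third value is a -34.8 kcal/mol reaction energy in electronic energy between the separate, relaxed molecules of the two sides at M06-2X/6-311+G(d,p)//B3LYP-D3(BJ)/def2-SVP in the gas phase.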